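In `c1cncc([C:9]2=[CH:5][CH2:1]C[CH2:6]2)c1>>c1cncc([C:9]2=[CH:6]C[CH:1]=[CH:5]2)c1.[H][H]` the bond to be made is H6-H1, and the bonds to be broken are H6-C6 and C1-H1. The step drawn here, read from left to right, is a loss of dihydrogen from a five-membered ring (a 1,4-elimination across the ring). The reactant `[CH:5]1=[C:9](c2cccnc2)[CH2:6]C[CH2:1]1` is a cyclopentene with a pyridine ring on one alkene carbon: C9 carries that ring and is joined by its double bond to C5, which bears one hydrogen. The pyridine ring is attached through a carbon separated from the ring nitrogen by one further carbon. C1 and C6 are the ring methylene carbons on either side of the alkene: C1 is bonded to C5, C6 is bonded to C9, and an unlabelled methylene carbon links C1 to C6 and closes the five-membered ring. H1 is one of the two hydrogens on C1, and H6 is one of the two on C6. The products are dihydrogen, `[H][H]`, made of H6 and H1, and `[CH:1]1=[CH:5][C:9](c2cccnc2)=[CH:6]C1`, a cyclopentadiene with the pyridine ring on C9. In that ring, C6-C9 rises to a double bond, C5-C1 rises to a double bond, and C9-C5 drops to a single bond between them. C1 and C6 each bear one hydrogen on the product side. One set of geometries, optimised at B3LYP-D3(BJ)/def2-SVP, serves both levels; the comparison is of electronic energies in the gas phase; a reaction energy is the difference between the separate, relaxed molecules of the two sides. From B3LYP/def2-SVP to B3LYP-D3(BJ)/def2-SVP this step's reaction energy goes from 31.9 kcal/mol to 33.4 kcal/mol; the shift is +1.5 kcal/mol. Over 210 counted steps of this class, the same change of level shifts the reaction energy by +1.7 kcal/mol in the median, by +1.4 kcal/mol to +2.1 kcal/mol in eight of ten; among those counted, this step lies inside that span. On a further step of the class, add 1.7 kcal/mol to its reaction energy at B3LYP/def2-SVP to estimate the one at B3LYP-D3(BJ)/def2-SVP, allowing 0.4 kcal/mol, that span's farthest reach from its median; such a margin covers the move from one level to the other and says nothing of the error left at the second. Worked on this step, 31.9 kcal/mol plus 1.7 kcal/mol makes 33.6 kcal/mol, where B3LYP-D3(BJ)/def2-SVP gives 33.4 kcal/mol, 0.2 kcal/mol away, inside the margin.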